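Which bonds change in the step `ClC=[C:6]=[O:5].CC(C)[C:9](C)=[C:7]=O>>CC(C)[C@:9]1(C)/[C:6](=C/Cl)[O:5][C:7]1=O`, and how high is its barrier?

Start with the groups on the reacting atoms. The species `ClC=[C:6]=[O:5]` is chloroketene: C6 is the central carbon of its cumulated chain, doubly bonded to O5 on one side and on the other to a carbon that carries one chlorine and one hydrogen. The species `CC(C)[C:9](C)=[C:7]=O` is a ketene as well. Its central carbon is C7, which carries an unlabelled oxygen, and its terminal carbon C9 carries a methyl group and an isopropyl group. C9 has no hydrogen on it, and neither does C6 or C7.

Now the product, `CC(C)[C@:9]1(C)/[C:6](=C/Cl)[O:5][C:7]1=O`. It contains a four-membered ring, and going round that ring one meets C9, C6, O5 and C7. The ring is a lactone: C7 is its carbonyl carbon, still doubly bonded to the unlabelled oxygen and now singly bonded to the ring oxygen O5. C9 has become a quaternary ring carbon with its methyl and isopropyl groups, and it is a stereocentre as drawn. C6 stands in the ring and carries an exocyclic double bond to the carbon bearing the chlorine.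

Reading the two sides against each other, the terminal carbon of the alkyl ketene ends up on the central carbon of chloroketene, and the oxygen of chloroketene ends up on the central carbon of the alkyl ketene. Two bonds form and no bond breaks, so the product is a single ring built from the two ketenes. Neither side carries a formal charge, and no atom leaves. What remains to be answered is the height of the barrier.

Energies are electronic, at B3LYP-D3(BJ)/def2-SVP; the barrier is counted from the complex of the two partners; each number in a solvent rests on single points at the gas-phase geometries and is set against the gas phase; 0.5 kcal/mol or less counts as about the same. For this step the calculation finds a barrier of 15.5 kcal/mol in the gas phase. The conductor-like model lowers the barrier by 8.7 kcal/mol in acetonitrile and lowers it by 4.5 kcal/mol in toluene. SMD lowers the barrier by 8.7 kcal/mol in acetonitrile and lowers it by 4.0 kcal/mol in toluene. Which of the two continuum models is used, the conductor-like one or SMD, moves the barrier by no more than 0.5 kcal/mol for either solvent. The charges are IAO charges. The labelled atoms are O5 and C6 of chloroketene and C7 and C9 of the alkyl ketene: C9-C6 forms, C7-O5 forms, C9-C7 drops to a single bond and C6-O5 drops to a single bond. The labelled atoms bear 0.12 e more charge, whatever its sign, at the transition state than at the reactant end of the path. Of every 100 steps computed alike whose labelled atoms bear over 0.10 e more charge, signs aside, at the transition state, acetonitrile in the conductor-like model lowers the barrier in 73, leaves it about the same in 20 and raises it in 7: this step is one of the 73 with the lower barrier; in SMD acetonitrile lowers this step's barrier.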